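Which bonds have to be made and broken in `Clc1cccc([S@:9](=[O:1])[S:4][CH2:2]c2ccccc2)c1>>Clc1cccc([S:9][OH:1])c1.c1ccc([CH:2]=[S:4])cc1`, and how high is the barrier of this step?

H2-O1 has to form, and H2-C2 and S4-S9 have to break. As drawn, from left to right, this step is a syn elimination of a thiosulfinate over five centres, giving a thiocarbonyl compound and a sulfenic acid. The reactant has two sulfur atoms bonded to each other, with an aryl group on one and a benzyl group on the other. S9 is the stereocentre of the molecule: it carries O1 as a doubly bonded oxygen, S4, and a benzene ring with a chlorine meta to S9. O1 has no other neighbour. S4 has two neighbours, S9 and C2. C2 is a methylene carbon carrying S4, a phenyl ring, H2 and a second hydrogen. Read along the molecule, the reacting atoms run O1, S9, S4, C2, H2, and H2 changes hands from C2 to O1. Cutting S4-S9 parts the molecule into two products. One is the sulfenic acid: S9 now bears the chlorinated ring and O1, each by a single bond, and O1 bears the former H2. In the other, C2-S4 rises to a double bond, S4 is a terminal sulfur, and C2 bears the phenyl ring and its one remaining hydrogen.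

Both barriers start from the reactant at its lowest located minimum; B3LYP-D3(BJ)/def2-SVP, gas phase, is the level of geometries, harmonic frequencies and energies alike; in this class one molecule passes through the saddle point. A barrier with zero-point energy is the electronic barrier plus the change in the energy that vibrations retain at absolute zero. This step has an electronic barrier of 14.6 kcal/mol; with zero-point energy it stands at 11.0 kcal/mol: a correction of -3.6 kcal/mol. The median of the corrections over 96 counted steps of this class is -3.5 kcal/mol; between -3.9 kcal/mol and -3.3 kcal/mol lie four of five; the step told here lies inside that range. The electronic barrier of a further step, lowered by 3.5 kcal/mol, estimates the barrier with zero-point energy; the margin, 0.4 kcal/mol, was enough for at least four in five counted steps. For this step the median correction gives 11.1 kcal/mol, the computed barrier 11.0 kcal/mol: a gap of 0.1 kcal/mol, inside the margin. The def2-SVP basis is too small for the bonds of oxidised sulfur. B3LYP-D3(BJ)/def2-SVP puts this step's electronic barrier too low: on the same geometries ωB97M-V/def2-TZVP gives 26.6 kcal/mol.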